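`[H]/N=[C:8](/C)[C:6](=C)/[C:4](C)=[N:7]/N`

Two bonds have to change hands in this step: C8-N7 forms and C6-C8 breaks. In the reactant `[H]/N=[C:8](/C)[C:6](=C)/[C:4](C)=[N:7]/N`, C8 is the imine carbon that carries a methyl group, and it is attached to C6, the central carbon that also bears a terminal methylene group. C6 is joined in turn to C4, and C4 is doubly bonded to N7, the hydrazone nitrogen with an amino group on it. The imine carbon therefore travels from C6 across to N7, along the chain C6, C4, N7. In the product `[H]/N=[C:8](/C)[N:7](N)[C:4](C)=[C:6]=C`, N7 holds C8, C4 and its amino group by single bonds; C4-N7 drops to a single bond, and C4-C6 rises to a double bond. C6 then has two double bonds, one to C4 and one to the methylene carbon, so an allene unit stands where the branched carbon was. At the saddle point the reacting atoms C8, C6, C4 and N7 form a ring of four atoms. The saddle point and the minima on both sides of it were optimised at B3LYP-D3(BJ)/def2-SVP in the gas phase; every other level enters as a single point on those structures. How high is the barrier for such a shift of a carbon group? How does the number differ when the energy is taken at another level? A convention comes before any energy: unless something else is named, an energy here is an electronic energy at B3LYP-D3(BJ)/def2-SVP in the gas phase, and a barrier is counted from the minimum at the reactant end of the path. The shifts are taken up ahead of the barriers themselves, beginning with the level that keeps the basis set of the geometry. According to the calculation, in electronic energy in the gas phase, the change from B3LYP-D3(BJ)/def2-SVP to B3LYP/def2-SVP//B3LYP-D3(BJ)/def2-SVP moves the barrier, counted from the minimum at the reactant end of the path, by 0.3 kcal/mol, which counts as about the same. For the remaining level, in electronic energy in the gas phase, the change from B3LYP-D3(BJ)/def2-SVP to ωB97M-V/def2-TZVP//B3LYP-D3(BJ)/def2-SVP raises the barrier, counted from the minimum at the reactant end of the path, by 2.3 kcal/mol. The barriers themselves stand in the same order of levels: keeping the structures of the saddle point and of the minima on both sides as B3LYP-D3(BJ)/def2-SVP gave them, the barrier in electronic energy above the minimum at the reactant end of the path in the gas phase is 63.4 kcal/mol at B3LYP-D3(BJ)/def2-SVP, 63.1 kcal/mol at B3LYP/def2-SVP and 65.7 kcal/mol at ωB97M-V/def2-TZVP. What does the exchange of bonds cost between the two minima? The geometry's own level yields a reaction energy of 20.6 kcal/mol in electronic energy between the minima at the two ends of the path at B3LYP-D3(BJ)/def2-SVP in the gas phase. The single points give a reaction energy of 20.4 kcal/mol in electronic energy between the minima at the two ends of the path at B3LYP/def2-SVP//B3LYP-D3(BJ)/def2-SVP in the gas phase and a reaction energy of 20.8 kcal/mol in electronic energy between the minima at the two ends of the path at ωB97M-V/def2-TZVP//B3LYP-D3(BJ)/def2-SVP in the gas phase.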